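`c1cccc2c1c(nn[c:4]2[O-:2])-n1cncn1.C(=C)[CH2:5][Br:7]`

The bond to make is O2-C5 and the bond to break is C5-Br7, in `c1cccc2c1c(nn[c:4]2[O-:2])-n1cncn1.C(=C)[CH2:5][Br:7]>>c1cc2[c:4](nnc(-n3cncn3)c2cc1)[O:2][CH2:5]C=C.[Br-:7]`. In kind, the step is a substitution of halide by an aryloxide.

The substrate carries its negative charge on O2, which is bonded to the ring carbon C4. Its core is a six-membered ring with two adjacent nitrogens, fused to a benzene ring, and a five-membered ring with three nitrogens is attached to that core through one nitrogen. In the allyl bromide, C5 holds Br7 and carries the vinyl group. In the products O2 is bonded to both C4 and C5, the ether is neutral, and Br7 stands alone as bromide with the negative charge.

Before I quote a barrier for this step, I want to know which barrier. How high is the saddle point, in what kind of energy, and from which zero?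

For this text, numbers mean gas-phase electronic energy, measured from the separate molecules, if nothing else is said. Energies and geometries were taken from the neural network potential OrbMol v2. On those terms the step shows a barrier that comes to 3.1 kcal/mol in electronic energy above the separate molecules. The path began from a single starting conformer.

I plan with free energy, so what happens to that figure? The treatment of low modes after Grimme gives each vibration an entropy between that of a harmonic oscillator and that of a free rotor, the softer the vibration the nearer to the rotor, while zero-point energy and enthalpy stay harmonic. On the scale of free energy (298 K, 1 atm, low modes treated after Grimme), the barrier from the separate molecules is 13.6 kcal/mol above its value in electronic energy. That puts the step at a barrier that comes to 16.7 kcal/mol in free energy above the separate molecules.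

The other question is the zero. The substrate and the allyl bromide can also be taken as one pair lying together, and that pair has an energy of its own. How high is the saddle point seen from there? This step carries a barrier that comes to 14.8 kcal/mol in electronic energy above the two partners' complex. Counting from the partners' complex instead of the separate molecules puts 11.7 kcal/mol on the electronic barrier. Beside it stands a barrier that comes to 16.2 kcal/mol in free energy above the partners' complex. The potential was fitted to ωB97M-V in def2-TZVPD.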